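How do I read this step off its structures, and how far does its barrier depend on the kind of calculation?

Start from the groups on and next to the reacting atoms, which the drawing gives: `CC(=O)OC[C:6]1=[CH:9][C@@H:4]([B:8]2OCCO2)[CH:1]=[CH:2]1>>CC(=O)OC[C:6]1=[CH:2][C@H:1]([B:8]2OCCO2)[CH:4]=[CH:9]1`. The step drawn here, read from left to right, is a [1,5]-sigmatropic shift of a boryl group around a cyclopentadiene ring. The two sides of this step are mirror images of one molecule, which a drawing without stereo marks does not show: the step is degenerate. The carbon ring of the reactant has five members, which run C4, C1, C2, C6, C9 and back to C4. C4 is its one saturated atom, and it bears a hydrogen and the boron atom B8. B8 is part of a five-membered ring of its own, closed through two oxygens and a two-carbon bridge, and its third bond goes to C4. The ring neighbours of C4 are C1 and C9, each bearing one hydrogen. C1 is doubly bonded to C2, which also bears one hydrogen, and C9 is doubly bonded to C6. C6 carries the side chain, a methylene group joined through oxygen to the acetyl group of an acetate ester, and this chain stands two ring bonds from C4, through C9. In the step, B8-C4 breaks and B8-C1 forms. C1 is now the saturated ring atom, bearing B8 and one hydrogen. C2-C6 rises to a double bond and C1-C2 drops to a single bond. C4-C9 rises to a double bond and C6-C9 drops to a single bond.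

Electronic energies in the gas phase, barriers from the reactant at its lowest located minimum; both levels on geometries from B3LYP-D3(BJ)/def2-SVP. +1.4 kcal/mol: by so much this step's barrier moves from M06-2X/def2-TZVP, 10.9 kcal/mol, to ωB97M-V/def2-TZVP, 12.3 kcal/mol. In its class the 92 steps computed alike have a median move of +0.9 kcal/mol; eight of ten of those steps lie between +0.1 kcal/mol and +1.4 kcal/mol: this step lies at the upper edge of that span. Take what M06-2X/def2-TZVP gives for the barrier of a next step computed alike, add the class's median, and the result estimates the ωB97M-V/def2-TZVP barrier within an allowance of 0.8 kcal/mol: eight of ten or more of the steps counted came within the allowance. Taken as it is, this step's barrier at M06-2X/def2-TZVP misses the one at ωB97M-V/def2-TZVP by 1.4 kcal/mol; with the median added the sum reads 11.8 kcal/mol and misses by 0.5 kcal/mol: within the allowance. This step is not among the 92 steps counted.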